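The forecaster had the drawing of the step and the list of bonds that change, and it had no number from the calculation. The step as drawn is `C[CH:7]=[N+:3]=[N-:4].COC(=O)[CH:1]=[C:9](C)C>>COC(=O)[C@@H:1]1[N:4]=[N:3][C@H:7](C)[C:9]1(C)C`. The step drawn here, read from left to right, is a 1,3-dipolar cycloaddition of a diazo compound to an alkene. Partner A is `C[CH:7]=[N+:3]=[N-:4]`, which bears N3, N4 and C7, and partner B is `COC(=O)[CH:1]=[C:9](C)C`, which bears C1 and C9.

On the drawing, C7 carries one methyl group, C9 carries two, and C1 carries the ester group. Two bonds form, C7-C9 and N4-C1. The product is a five-membered ring of C1, N4, N3, C7 and C9, with a double bond between the two nitrogens. Three questions stood open for the forecaster: how high the barrier stands, how long the two forming bonds are at the transition state, and how far along that transition state sits.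

The forecaster reasoned that the methyl groups on C9 and C7 would push those two carbons apart at the transition state. It argued that bond formation would shift toward the nitrogen end, so C7-C9 should be the longer of the two forming bonds and N4-C1 the shorter. The two methyl groups on C9 should also make partner B less reactive, and that should raise the barrier. The forecaster expected a strongly exothermic step, since two pi bonds would be traded for two sigma bonds. It judged that the added stretch between the carbons would make the transition state central.

Now to the calculation, where the path has a single stage. For the energies, barriers are counted from the complex of the two partners; unless something else is named they are given in electronic energy, in the gas phase, at PBE0-D3(BJ)/def2-TZVP//B3LYP-D3(BJ)/def2-SVP. The price of reaching the transition state starts with 17.0 kcal/mol of electronic energy to distort partner A into its transition-state shape at B3LYP-D3(BJ)/def2-SVP in the gas phase. Next to it stands 13.3 kcal/mol of electronic energy to distort partner B into its transition-state shape at B3LYP-D3(BJ)/def2-SVP in the gas phase. Against these costs comes an electronic interaction energy of -20.9 kcal/mol between the two distorted partners at the transition state at B3LYP-D3(BJ)/def2-SVP in the gas phase. The calculation then has a barrier of 9.5 kcal/mol in electronic energy above the separated molecules at B3LYP-D3(BJ)/def2-SVP in the gas phase. The main figure is a barrier of 15.7 kcal/mol in electronic energy above the complex of the two partners at PBE0-D3(BJ)/def2-TZVP//B3LYP-D3(BJ)/def2-SVP in the gas phase, and the blind forecast of 17.5 kcal/mol for the barrier in electronic energy above the complex of the two partners at PBE0-D3(BJ)/def2-TZVP//B3LYP-D3(BJ)/def2-SVP in the gas phase lies 1.8 kcal/mol over the calculated value and counts as a hit. Over the whole step there is a reaction energy of -28.1 kcal/mol in electronic energy between the minima at the two ends of the path at PBE0-D3(BJ)/def2-TZVP//B3LYP-D3(BJ)/def2-SVP in the gas phase.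

On to the geometry. The finished ring holds a C7-C9 distance of 1.56 Å at the product end of the path. Then comes a C7-C9 distance of 2.18 Å at the transition state, and the forecast of 2.38 Å for C7-C9 is 0.20 Å longer than the calculated value. At the nitrogen end, the ring holds an N4-C1 distance of 1.49 Å at the product end of the path. The calculation puts the other forming bond at an N4-C1 distance of 2.40 Å at the transition state. The forecast of 2.27 Å for N4-C1 is 0.13 Å shorter than the calculated value and counts as a hit. But the forecast that C7-C9 would be the longer of the two forming bonds does not hold: at the transition state it is the shorter.

How far along is the transition state? For this question, by bond order is meant the Wiberg bond order in the IAO basis, by charge the IAO charge, at B3LYP-D3(BJ)/def2-SVP. The bond order of N4-C1 at the transition state, 0.23, is smaller than that of C7-C9, 0.39. Among the old bonds the optimised structure shows a bond order of 1.24 for C7-N3 at the transition state, a bond order of 1.44 for C9-C1 and a bond order of 2.32 for N3-N4. Partner A carries C7 with a charge of -0.24 e at the reactant end of the path and C7 with a charge of -0.12 e at the transition state. It also carries N4 with a charge of -0.18 e at the reactant end of the path and N4 with a charge of -0.07 e at the transition state. In terms of progress, C7-C9 has covered 41% of the way to its product bond order, and N4-C1 has covered 24% of the way to its product bond order. On average the two forming bonds stand at 32% of their change in bond order. The blind forecast that the transition state would be central does not hold: this is an early transition state.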